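Take the drawing and ask which groups sit on or next to the reacting atoms: `C/[N+:7]([O-:9])=[CH:4]/c1ccc(F)cc1.C/[CH:2]=[CH:6]/C=O>>C[N:7]1[O:9][C@@H:2](C)[C@H:6](C=O)[C@H:4]1c1ccc(F)cc1`. The step drawn here, read from left to right, is a 1,3-dipolar cycloaddition of a nitrone to an alkene.

What do you see on the left? The nitrone carries a methyl group on N7, which has a formal positive charge, and O9, bonded to N7, has a formal negative charge. N7 is doubly bonded to C4, and C4 bears one hydrogen and a para-fluorophenyl group. The methyl group on N7 and the aryl ring are drawn on opposite sides of that double bond. And the alkene? It is a four-carbon aldehyde: C2 bears a methyl group, C6 bears the formyl group, each of these two carbons has one hydrogen, and the two groups are drawn trans across the double bond C6-C2.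

What stands on the right? One molecule with no formal charges: a five-membered ring that runs N7, O9, C2, C6, C4 and closes on N7. Which bonds are new? Two bonds form: C4-C6 joins the aryl-bearing carbon to the formyl-bearing carbon, and O9-C2 joins the oxygen to the methyl-bearing carbon. And which are gone? Two double bonds: C4-N7 drops to a single bond, and C6-C2 drops to a single bond. C2, C6 and C4 each have four single bonds in the product, and the drawing gives a defined configuration at all three.

Each reaction energy is taken between the separate, relaxed molecules of the two sides; only the level of the energy changes: the geometries are those of B3LYP-D3(BJ)/def2-SVP; the comparison is of electronic energies in the gas phase. This step's reaction energy is -22.0 kcal/mol at B3LYP-D3(BJ)/def2-SVP and -28.7 kcal/mol at ωB97M-V/def2-TZVP, a shift of -6.7 kcal/mol. For this class (482 counted steps), the shift has a median of -3.8 kcal/mol, eight of ten from -6.0 kcal/mol to -2.4 kcal/mol; this step is among those counted and lies under that span. For a further step in this class, the reaction energy at ωB97M-V/def2-TZVP is estimated as the one at B3LYP-D3(BJ)/def2-SVP less 3.8 kcal/mol, with a margin of 2.2 kcal/mol, that span's farthest reach from its median; that margin is on the change of level alone. Applied to this step, the rule turns -22.0 kcal/mol into -25.8 kcal/mol (less 3.8 kcal/mol), against -28.7 kcal/mol at ωB97M-V/def2-TZVP, a gap of 2.9 kcal/mol, outside the margin.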